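`C[C@:3]12[CH:6]=[CH:10][C@H:4]([O:11][C:2]1=O)[CH:5]=[C:1]2c1cccs1`

How high is the barrier when one of these bridged rings gives off carbon dioxide, and what else shifts when the group on C1 is exchanged?

Let us begin with the drawing and leave energies aside for now. Take the 2-thienyl member, `C[C@:3]12[CH:6]=[CH:10][C@H:4]([O:11][C:2]1=O)[CH:5]=[C:1]2c1cccs1`. Its carbon skeleton holds a six-membered ring with two double bonds, and an ester group bridges that ring. C3 carries a methyl group and is bonded to C1, C6 and the carbonyl carbon C2. C4 carries one hydrogen and is bonded to C5, C10 and the oxygen O11. O11 is bonded to C2, and those two atoms make up the bridge. C1-C5 and C6-C10 are the two double bonds. Follow the ring in either direction from C3 and you pass two atoms before you reach C4: the two bridgeheads stand opposite each other.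

Now look at the reaction as drawn: `C[C@:3]12[CH:6]=[CH:10][C@H:4]([O:11][C:2]1=O)[CH:5]=[C:1]2c1cccs1>>C[c:3]1[cH:6][cH:10][cH:4][cH:5][c:1]1-c1cccs1.O=[C:2]=[O:11]`. C3-C2 breaks and C4-O11 breaks in the same step. The bridge leaves as carbon dioxide, O11-C2 rises to a double bond, and the six-membered ring ends up as a benzene ring.

Where does the variation sit? Every member keeps the methyl group on C3 and the hydrogen on C4, and the group that changes stands on C1. C1 is bonded directly to C3, one of the two carbons whose bond to the bridge breaks. C1 is also double-bonded to C5, and C5 is the neighbour of C4, the other such carbon. The exchanged group therefore sits two bonds from one bridgehead and three bonds from the other.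

Here are the remaining members. C1 bears a methoxy group in `CO[C:1]1=[CH:5][C@@H:4]2[CH:10]=[CH:6][C@@:3]1(C)[C:2](=O)[O:11]2`, a hydroxymethyl group in `C[C@@:3]12[CH:6]=[CH:10][C@@H:4]([CH:5]=[C:1]1CO)[O:11][C:2]2=O` and a methylthio group in `CS[C:1]1=[CH:5][C@H:4]2[CH:10]=[CH:6][C@:3]1(C)[C:2](=O)[O:11]2`. Drawn this way, the four fall into two pairs. The 2-thienyl and hydroxymethyl groups reach C1 through carbon. The methoxy and methylthio groups reach it through oxygen and through sulfur, and that atom carries a methyl group in both. Within the carbon pair, the attached atom of the 2-thienyl group belongs to a five-membered ring and has sulfur beside it, whereas the attached atom of the hydroxymethyl group is a methylene end bearing a hydroxyl group.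

With the structures in hand, we can ask how high the climb is for each member. What follows is electronic energy at ωB97M-V/def2-TZVP on geometries from B3LYP-D3(BJ)/def2-SVP in the gas phase wherever nothing else is named, with each barrier counted from the reactant at its lowest located minimum. In rising order of the barrier in electronic energy above the reactant at its lowest located minimum at ωB97M-V/def2-TZVP//B3LYP-D3(BJ)/def2-SVP in the gas phase: the methoxy member, 17.2 kcal/mol; the methylthio member, 18.3 kcal/mol, and the hydroxymethyl member, 18.7 kcal/mol, and the 2-thienyl member, 18.9 kcal/mol, about the same. The four barriers span a range of 1.7 kcal/mol between the lowest and the highest value of the barrier in electronic energy above the reactant at its lowest located minimum at ωB97M-V/def2-TZVP//B3LYP-D3(BJ)/def2-SVP in the gas phase in the series.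

What else moves from member to member? Let us take one quantity at a time, beginning with the reaction energy. For the group with the five-membered ring, the calculation finds a reaction energy of -43.3 kcal/mol in electronic energy between the separate, relaxed molecules of the two sides at ωB97M-V/def2-TZVP//B3LYP-D3(BJ)/def2-SVP in the gas phase for the 2-thienyl member. Next stands a reaction energy of -41.8 kcal/mol in electronic energy between the separate, relaxed molecules of the two sides at ωB97M-V/def2-TZVP//B3LYP-D3(BJ)/def2-SVP in the gas phase for the methoxy member. The group with the hydroxyl end comes with a reaction energy of -42.6 kcal/mol in electronic energy between the separate, relaxed molecules of the two sides at ωB97M-V/def2-TZVP//B3LYP-D3(BJ)/def2-SVP in the gas phase for the hydroxymethyl member. Then there is a reaction energy of -41.5 kcal/mol in electronic energy between the separate, relaxed molecules of the two sides at ωB97M-V/def2-TZVP//B3LYP-D3(BJ)/def2-SVP in the gas phase for the methylthio member.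

Now we turn to the transition state itself, and one convention comes in here: charges are IAO charges and bond orders are Wiberg bond orders in the IAO basis, at B3LYP-D3(BJ)/def2-SVP. Where on the path does this saddle point lie? The transition state is early in all four members.

How far have the two breaking bonds stretched? The optimised structure has C3-C2 at 1.78 Å and C4-O11 at 1.91 Å at the transition state of the 2-thienyl member. Beside it stand C3-C2 at 1.75 Å and C4-O11 at 1.92 Å at the transition state of the methoxy member and C3-C2 at 1.77 Å and C4-O11 at 1.92 Å at the transition state of the hydroxymethyl member. The remaining group gives C3-C2 at 1.75 Å and C4-O11 at 1.93 Å at the transition state of the methylthio member.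

Which of the two bonds has come further in each case? At the transition state of the 2-thienyl member, C4-O11 is further along than C3-C2, and C4-O11 is further along than C3-C2 at the transition state of the methoxy member. Of the other pair, at the transition state of the hydroxymethyl member, C3-C2 is less advanced than C4-O11, and at the transition state of the methylthio member, C4-O11 is further along than C3-C2.

One question remains: what charge do the two atoms of the departing bridge carry, member by member? The calculation places -0.40 e on O11 at the transition state of the 2-thienyl member and 0.52 e on C2. Alongside come -0.41 e on O11 at the transition state of the methoxy member and 0.51 e on C2. With the hydroxyl end, the saddle point holds -0.40 e on O11 at the transition state of the hydroxymethyl member and 0.51 e on C2. The sulfur-bound methyl group completes the set with -0.40 e on O11 at the transition state of the methylthio member and 0.51 e on C2.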